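Which bonds change between which atoms when ethyne meets the sulfenic acid in the step `[CH:7]#[CH:9].N#CC[S:1][OH:5]>>N#CC[S@@:1]([CH:9]=[CH2:7])=[O:5]`? S1 bears O5, which bears H5, and a methylene group that carries the cyano group; C7 and C9, joined by a triple bond, each bear one hydrogen. The step drawn here, read from left to right, is a syn addition of a sulfenic acid to an alkyne over five centres, giving the vinyl sulfoxide. H5 passes from O5 to C7: O5-H5 breaks and C7-H5 forms. The new bond C9-S1 joins sulfur to the carbon at the other end of the alkyne. C7-C9, triple in ethyne, is drawn double in the product, and the sulfur-oxygen bond, single in the acid, is drawn double there too. C7 becomes a methylene end bearing the former H5, C9 bears S1 and one hydrogen, and S1, now a stereocentre, bears O5, C9 and the methylene group. The barriers told here are electronic energies, all at B3LYP-D3(BJ)/def2-SVP; the geometries are those optimised in the gas phase, and a solvent model enters by single-point energies on them; a barrier is counted from the separated molecules. From the gas phase to a conductor-like polarizable continuum model of toluene this step's barrier goes from 10.4 kcal/mol to 11.7 kcal/mol: the change of medium shifts the barrier by +1.3 kcal/mol. With 338 steps of this class counted, the shift of the barrier has +1.8 kcal/mol as its median and +1.4 kcal/mol to +2.1 kcal/mol as the span of eight in ten; this step is one of the counted; it lies below that span. As for a further step of this class, add 1.8 kcal/mol to its barrier in the gas phase to estimate the one in the conductor-like model of toluene, the margin being 0.4 kcal/mol, the span's greatest distance from the median; that margin is on the change of medium alone. With this step's own numbers the rule reads 10.4 kcal/mol plus 1.8 kcal/mol, or 12.2 kcal/mol; the calculation in the conductor-like model of toluene gives 11.7 kcal/mol; the two lie 0.5 kcal/mol apart, outside the margin; had nothing been added, 1.3 kcal/mol would lie between the two.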